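In `C(NC(=O)C[C@H](c1c(cccc1F)F)C)c1cc2c(cc1)[n:9][cH:4]c(=O)[nH]2.C[CH2:5][Br:6]>>C(C(=O)NCc1cc2[nH]c([cH:4][n+:9](c2cc1)[CH2:5]C)=O)[C@@H](C)c1c(F)cccc1F.[Br-:6]`, the ring nitrogen N9 carries no hydrogen and is bonded to C4 and to a carbon of the fused benzene ring, while C4 bears one hydrogen and stands next to the ring carbonyl carbon. C5 of the bromoethane is a methylene carbon bearing a methyl group and Br6. One bond forms, N9-C5, and one breaks, C5-Br6. In the product N9 carries a positive formal charge and bears an ethyl group, and Br6 is a bromide ion. The step is a substitution of halide by a pyridine-type nitrogen.

The forecaster reasoned that charge separation between two neutral molecules should be costly. The forecaster judged N9 to be a modest nucleophile because the nearby lactam carbonyl should make its lone pair less available than that of a simple pyridine. It thought the methyl group on C5 would make the backside approach a little harder. The forecaster expected attraction between the large substrate and the bromoethane to offset this in part. The forecaster reasoned that the need for charge separation should push the transition state late. The forecaster expected a stretched C5-Br6 bond and a fairly short N9-C5 bond at the saddle point.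

For the breaking bond the computation yields C5-Br6 at 1.95 Å at the start of the path. The computed saddle point has an N9-C5 distance of 1.88 Å and C5-Br6 at 2.58 Å at the saddle. The finished bond has N9-C5 of length 1.50 Å at the product end of the path. For the forming bond, the blind guess of 2.02 Å for N9-C5 in the transition state lay 0.14 Å too long. The forecast of 2.50 Å for C5-Br6 proved 0.08 Å too short.

GFN2-xTB provided charges and Wiberg bond orders. On that measure the saddle point shows an N9-C5 bond order of 0.48 at the saddle point and a C5-Br6 bond order of 0.37. The ring bond N9-C4 comes in as well, with an N9-C4 bond order of 1.63. Which partner gives electrons? The substrate has given up charge at the transition state, and the bromoethane has taken up charge at the saddle point.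

What remains is the height of the step. OrbMol v2 (a neural network potential) produced both energies and geometries. The measure is gas-phase electronic energy, from the separated molecules, unless noted. This step has a 32.8 kcal/mol barrier. The blind guess of 28.0 kcal/mol for the barrier lay 4.8 kcal/mol too low. One starting conformer lies behind the barrier. The potential stands in for ωB97M-V with def2-TZVPD.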